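Bonds to make in `N#CC[N:1]=[N+:7]=[N-:4].C[C:2](C)=[CH:9]C1CCC1>>C[C:2]1(C)[N:1](CC#N)[N:7]=[N:4][C@@H:9]1C1CCC1`: N1-C2 and N4-C9. Nothing is drawn as breaking outright, but N1-N7 drops to a single bond and C2-C9 drops to a single bond. N7-N4 is drawn double on both sides, so I give it no change of my own.

Now the partners, atom by atom. The azide `N#CC[N:1]=[N+:7]=[N-:4]` has the chain N1, N7, N4, with a formal plus on N7, a formal minus on N4, and a cyano group on a methylene attached to N1. The alkene `C[C:2](C)=[CH:9]C1CCC1` has its double bond between C2 and C9. C2 carries two methyl groups and no hydrogen; C9 carries one hydrogen and a cyclobutyl group.

Pairing to keep straight: N1, the nitrogen with the cyanomethyl group, goes to C2, the carbon with the two methyl groups. N4, the terminal nitrogen, goes to C9, the carbon with the cyclobutyl group. The product `C[C:2]1(C)[N:1](CC#N)[N:7]=[N:4][C@@H:9]1C1CCC1` holds a five-membered ring. Going round it: N1, N7, N4, C9, C2, and back to N1. N1 now has three neighbours: the methylene carbon, N7 and C2. The formal charges on N7 and N4 are gone in the drawn product. The cyano group and the cyclobutyl ring stay as they are.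

As drawn, from left to right, this step is a 1,3-dipolar cycloaddition of an azide to an alkene.

Conventions for these notes: unless something else is named, an energy here is an electronic energy at B3LYP-D3(BJ)/def2-SVP in the gas phase and a barrier is counted from the complex of the two partners. Bond orders are Wiberg bond orders in the IAO basis.

The atoms to watch are N1 with C2 and N4 with C9: once 24% of the stretch of the path in which the bonds change lies behind, the electronic energy at B3LYP-D3(BJ)/def2-SVP in the gas phase has come to 17.3 kcal/mol above the complex of the two partners; N1-C2 measures 2.39 Å (bond order 0.15), N4-C9 measures 2.29 Å (0.20).

Where does the transition state lie? The transition state lies at 38% of the stretch of the path in which the bonds change.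

What separates N1 from C2 and N4 from C9 at that spot? Once 38% of the stretch of the path in which the bonds change lies behind, the electronic energy at B3LYP-D3(BJ)/def2-SVP in the gas phase has come to 18.8 kcal/mol above the complex of the two partners; N1-C2 measures 2.26 Å (bond order 0.26), N4-C9 measures 2.13 Å (0.36).

How high is the barrier there? The calculation gives an 18.8 kcal/mol barrier at B3LYP-D3(BJ)/def2-SVP in the gas phase, in electronic energy, above the complex of the two partners. Beside it stands a 23.4 kcal/mol barrier at ωB97M-V/def2-TZVP//B3LYP-D3(BJ)/def2-SVP in the gas phase, in electronic energy, above the complex of the two partners.

Is this transition state early or late? Early or late is judged here by the bond orders: on average the two forming bonds have come 32% of their way at the transition state (early under 40%, late over 60%), which makes it early; the place on the way, in per cent of the stretch, is a second measure. The path runs in one stage.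

Next, N1 with C2 and N4 with C9 once more: once 48% of the stretch of the path in which the bonds change lies behind, the electronic energy at B3LYP-D3(BJ)/def2-SVP in the gas phase has come to 17.9 kcal/mol above the complex of the two partners; N1-C2 measures 2.16 Å (bond order 0.36), N4-C9 measures 2.02 Å (0.49).

The path goes on beyond the point at 48% of that stretch: the energy there is still 41.5 kcal/mol above the minimum at the product end of the path. For the whole step the calculation finds a -23.6 kcal/mol reaction energy at B3LYP-D3(BJ)/def2-SVP in the gas phase, in electronic energy, between the minima at the two ends of the path.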